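Let us start with what the drawing shows. The reactant is `[H]/[N:5]=[CH:4]/[CH2:1][C:2](C)(N)[OH:7]`. C2 carries four different things: a methyl group, an amino group, the hydroxyl oxygen O7 with its hydrogen H7, and the methylene carbon C1. C1 is bonded on its other side to C4, and C4 is doubly bonded to the imine nitrogen N5, which bears one hydrogen of its own. We have a hydroxyl group at one end of a short chain and an imine nitrogen at the other.

Now the products, `C[C:2](N)=[O:7]` and `[CH2:1]=[CH:4][NH2:5]`. To get there, H7 has to change owners: O7-H7 breaks and N5-H7 forms. The chain is cut in the middle, where C2-C1 breaks. Around these three events the multiple bonds move along: C2-O7 rises to a double bond, C1-C4 rises to a double bond, and C4-N5 drops to a single bond. If we count the atoms involved, H7, O7, C2, C1, C4 and N5, we arrive at six, and at the saddle point these reacting atoms form a ring of six atoms.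

Before any energy goes on the board we fix our convention: the level is B3LYP-D3(BJ)/def2-SVP in the gas phase and the energies are given in electronic energy, unless something else is named; a barrier is counted from the minimum at the reactant end of the path. The saddle point and the minima on both sides were optimised there, and every other level is a single point on those geometries.

What do we want to know? How high is the barrier for this step? How much does that number move when we change the level? And what does the dispersion term contribute?

We take the dispersion term to begin with: at B3LYP-D3(BJ)/def2-SVP, in electronic energy, the D3(BJ) dispersion term moves the barrier, counted from the minimum at the reactant end of the path, by 0.0 kcal/mol, which counts as about the same.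

Then we leave this level for the next one, where going from B3LYP-D3(BJ)/def2-SVP to M06-2X/def2-TZVP//B3LYP-D3(BJ)/def2-SVP, in electronic energy in the gas phase, raises the barrier, counted from the minimum at the reactant end of the path, by 4.0 kcal/mol.

For the remaining level, going from B3LYP-D3(BJ)/def2-SVP to ωB97M-V/def2-TZVP//B3LYP-D3(BJ)/def2-SVP, in electronic energy in the gas phase, raises the barrier, counted from the minimum at the reactant end of the path, by 4.8 kcal/mol.

With the shifts on the board, we write the barriers themselves underneath, in the same order of levels: on the geometries optimised at B3LYP-D3(BJ)/def2-SVP, the saddle point's and those of the minima on both sides, the barrier in electronic energy above the minimum at the reactant end of the path in the gas phase comes to 24.3 kcal/mol at B3LYP-D3(BJ)/def2-SVP, 24.3 kcal/mol at B3LYP/def2-SVP, 28.3 kcal/mol at M06-2X/def2-TZVP and 29.1 kcal/mol at ωB97M-V/def2-TZVP.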